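Look for the ring of atoms in which the bonds change, and read it off the reaction as drawn: `Cl[C:4]([CH:5]=[CH2:8])=[CH2:7].CS[C:1]1=[CH:3]C(=O)C=CC1=O>>CS[C@@:1]12C(=O)C=CC(=O)[C@@H:3]1[CH2:8][CH:5]=[C:4](Cl)[CH2:7]2`. At the saddle point the reacting atoms C7, C4, C5, C8, C3 and C1 form a ring of six atoms, and the shape of that transition state is exo. As drawn, from left to right, this step is a Diels-Alder reaction. Which bonds must change? Two bonds must form: C8-C3 forms and C7-C1 forms. C3-C1 drops to a single bond, C8-C5 drops to a single bond, C4-C7 drops to a single bond, and C5-C4 rises to a double bond. You can see the chlorine stay on C4, the methylthio group stay on C1, and the two carbonyl groups stay as drawn on the ring of the second molecule.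

The saddle point and the minima on both sides were optimised at B3LYP-D3(BJ)/def2-SVP, and every other level in this case is a single point on those geometries. How high is the barrier at each level? How far apart do the levels put it? How do the reaction energies come out? Energies are given in electronic energy at B3LYP-D3(BJ)/def2-SVP in the gas phase and a barrier is counted from the separated molecules, unless something else is named.

Take the shifts before the barriers themselves. Set against B3LYP-D3(BJ)/def2-SVP, B3LYP-D3(BJ)/def2-TZVP//B3LYP-D3(BJ)/def2-SVP raises the barrier, counted from the separated molecules, by 4.3 kcal/mol; both barriers are in electronic energy in the gas phase. Turn now to a second name: set against B3LYP-D3(BJ)/def2-SVP, M06-2X/def2-TZVP//B3LYP-D3(BJ)/def2-SVP raises the barrier, counted from the separated molecules, by 7.1 kcal/mol; both barriers are in electronic energy in the gas phase. A third name is next: set against B3LYP-D3(BJ)/def2-SVP, ωB97M-V/def2-TZVP//B3LYP-D3(BJ)/def2-SVP raises the barrier, counted from the separated molecules, by 7.9 kcal/mol; both barriers are in electronic energy in the gas phase. The last shift you meet here is this one: set against B3LYP-D3(BJ)/def2-SVP, ωB97X-D/def2-SVP//B3LYP-D3(BJ)/def2-SVP raises the barrier, counted from the separated molecules, by 4.6 kcal/mol; both barriers are in electronic energy in the gas phase.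

Now the barriers themselves, taken level by level. With the saddle point and the minima on both sides kept as optimised at B3LYP-D3(BJ)/def2-SVP, the barrier in electronic energy above the separated molecules in the gas phase comes to 7.0 kcal/mol at B3LYP-D3(BJ)/def2-SVP, 11.3 kcal/mol at B3LYP-D3(BJ)/def2-TZVP, 14.1 kcal/mol at M06-2X/def2-TZVP, 8.0 kcal/mol at PBE0-D3(BJ)/def2-TZVP, 14.9 kcal/mol at ωB97M-V/def2-TZVP and 11.6 kcal/mol at ωB97X-D/def2-SVP.

What about the two ends of the path? Now the reaction energies, in the same run of levels. Begin with a -42.8 kcal/mol reaction energy in electronic energy between the separate, relaxed molecules of the two sides at B3LYP-D3(BJ)/def2-SVP in the gas phase. Beside it stands a -34.4 kcal/mol reaction energy in electronic energy between the separate, relaxed molecules of the two sides at B3LYP-D3(BJ)/def2-TZVP//B3LYP-D3(BJ)/def2-SVP in the gas phase. Then comes a -41.7 kcal/mol reaction energy in electronic energy between the separate, relaxed molecules of the two sides at M06-2X/def2-TZVP//B3LYP-D3(BJ)/def2-SVP in the gas phase. Next you meet a -45.8 kcal/mol reaction energy in electronic energy between the separate, relaxed molecules of the two sides at PBE0-D3(BJ)/def2-TZVP//B3LYP-D3(BJ)/def2-SVP in the gas phase. You then read a -45.3 kcal/mol reaction energy in electronic energy between the separate, relaxed molecules of the two sides at ωB97M-V/def2-TZVP//B3LYP-D3(BJ)/def2-SVP in the gas phase. The calculation closes on a -51.1 kcal/mol reaction energy in electronic energy between the separate, relaxed molecules of the two sides at ωB97X-D/def2-SVP//B3LYP-D3(BJ)/def2-SVP in the gas phase.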